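`C/[N:9]=[N+:5](\C)[N-:2]c1ccccc1.[CH2:1]=[CH2:6]`

Let us put the bonds on the board. N9-C1 forms, N2-C6 forms, and these are the two new bonds of this step. N9-N5 drops to a single bond, and C1-C6 drops to a single bond. As drawn, no bond breaks outright: every atom keeps the neighbours it has and the two partners are joined.

Now the partners themselves. On the left we have `C/[N:9]=[N+:5](\C)[N-:2]c1ccccc1`, a chain of three nitrogens with N9, N5 and N2 in a row. N9 carries a methyl group, N5 carries a methyl group as well, and N2 carries a phenyl ring. The formal charges sit inside the chain, a plus on N5 and a minus on N2. The other partner is `[CH2:1]=[CH2:6]`, with its two methylene ends, C1 and C6. On the right of the arrow we have drawn `C[N:9]1[CH2:1][CH2:6][N:2](c2ccccc2)[N:5]1C`. It holds a ring of five atoms. Walking round that ring we meet N9, N5, N2, C6 and C1, and then N9 again. The two methyl groups and the phenyl ring stay on the atoms that carried them, and the formal charges are gone from the drawing.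

As drawn, from left to right, this step is a 1,3-dipolar cycloaddition of an azimine to an alkene.

Each end of the nitrogen chain ends up bonded to one carbon of the alkene, and that leaves us with three things to ask. How high is the top of the climb? Where along the path does the transition state lie? And do N9-C1 and N2-C6 change together, or one after the other?

We need our terms on the board before we walk. What follows is electronic energy at B3LYP-D3(BJ)/def2-SVP in the gas phase wherever nothing else is named, with each barrier counted from the complex of the two partners. Bond orders are Wiberg bond orders in the IAO basis.

We walk from the reactant end and keep our eyes on two distances, the gap between N9 and C1 and the gap between N2 and C6, each with its bond order. At 26% of the stretch of the path in which the bonds change the electronic energy at B3LYP-D3(BJ)/def2-SVP in the gas phase is 8.0 kcal/mol above the complex of the two partners, with N9-C1 at 2.48 Å (bond order 0.13), N2-C6 at 2.44 Å (0.13).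

Next we go to the saddle point itself. Where does it stand on the path? The transition state comes at 54% of the stretch of the path in which the bonds change. Judged by how far the bond changes have come, the transition state is early. And how high is it? The calculation finds for it a 12.3 kcal/mol barrier in electronic energy above the complex of the two partners at B3LYP-D3(BJ)/def2-SVP in the gas phase. Beside it stands a 16.0 kcal/mol barrier in electronic energy above the complex of the two partners at ωB97M-V/def2-TZVP//B3LYP-D3(BJ)/def2-SVP in the gas phase.

Still at the saddle point, which of the two new bonds has come further? At the transition state, N9-C1 and N2-C6 are about equally far along. What about the whole stretch, from one side of the saddle point to the other? Along the path N9-C1 and N2-C6 change together. Along the path the bonds change in one stage. Where does each new bond reach the midpoint of its change? N9-C1 is half changed at 61% of the stretch of the path in which the bonds change, and N2-C6 is half changed at 62% of that stretch.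

Past the saddle point we look at the same two distances and the same two bond orders once more. At 73% of the stretch of the path in which the bonds change the electronic energy at B3LYP-D3(BJ)/def2-SVP in the gas phase is 5.8 kcal/mol above the complex of the two partners, with N9-C1 at 1.87 Å (bond order 0.69), N2-C6 at 1.92 Å (0.65). At 73% of that stretch the path is not yet at its end: the energy there lies 41.6 kcal/mol above the minimum at the product end of the path. The calculation gives a reaction energy in electronic energy between the minima at the two ends of the path at B3LYP-D3(BJ)/def2-SVP in the gas phase that comes to -35.8 kcal/mol.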